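`Cn1ncnc1COc1c(-c2ccccc2F)c2cn[n:7][c:4](-[c:2]3[c:8]([F:5])ccc[c:9]3[F:6])[n:1]2[n:3]1`

A student asks: how much energy does it take to carry the ring on C2 through the plane of the fused core? Here is the drawing: `Cn1ncnc1COc1c(-c2ccccc2F)c2cn[n:7][c:4](-[c:2]3[c:8]([F:5])ccc[c:9]3[F:6])[n:1]2[n:3]1`. Start at the methyl group on the five-membered ring with three nitrogens. Follow its carbon link and ether oxygen into the fused core, a five-membered ring sharing an edge with a six-membered ring, and pass the fluorophenyl group beside that oxygen. Cross the core to its far end, where C4 holds a benzene ring through C2. The moving part is the bond C4-C2. The step is a biaryl-type turn through the plane. Next to the axis, N1 belongs to a fused ring, N7 is bare, C8 bears a fluorine and C9 bears a fluorine. Going through the plane brings N1 past C9 and N7 past C8. The origin of geometries and energies is OrbMol v2, a neural network potential.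

The forecaster reasoned that each fluorine on the moving ring pointed at electron density in the fused core, the lone pair of N7 on one side and N1 with N3 beyond it on the other. That repulsion seemed to the forecaster to outweigh the weak conjugation across C4-C2, and the missing hydrogens beside C4 suggested a start strongly twisted but a little short of perpendicular. In the flat form, the forecaster pictured F5 pressing on the lone pair of N7, while F6 was judged worse off, wedged against N1 and pushed toward N3, and that contact was taken to dominate the barrier. The forecaster allowed that the molecule could splay the C4-C2 bond, open its angles and pucker a little, and recalled that fluorine is small. With both contacts acting at once and nothing attractive to compensate, the forecaster placed the barrier well above that of a simple fluorinated biaryl and far below that of a locked atropisomer. The forecaster dismissed the distant ether side chain and the other aryl group as hardly relevant.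

The measure is gas-phase electronic energy, from the first minimum. The path crosses a saddle point 19.2 kcal/mol above the start. The path started from one initial conformer. The end minus the start is 0.5 kcal/mol, too little to call one the lower. Now follow the ring as it crosses. At the transition state the angle between the two ring planes comes to 3°; it is about 65° in the form it leaves and about 65° in the form it reaches. The torsion angle N1-C4-C2-C8 is -178° at the saddle. Where N1 passes C9, the nearest approach is N3···F6 at 2.45 Å. On the edge where N7 faces C8, the closest contact at the transition state is N7···F5 at 2.46 Å. C4-C2 goes from 1.48 Å through 1.51 Å at the saddle point to 1.48 Å. In the form it leaves the angle C4-C2-C8 is 122°, at the transition state 119°, in the form it reaches 121°. The potential imitates ωB97M-V in def2-TZVPD. Here are the two verdicts. The guess of 60° for the twist at the start was about 5° too narrow. The forecast of 11.0 kcal/mol for the barrier proved 8.2 kcal/mol too low. A turn in the opposite sense is equivalent in the drawing, as one ring is symmetric about the axis, and was not computed.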